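`CC(=O)c1ccc(/[N:4]=[CH:5]/[CH:1]=[N+:9]=[N-:6])cc1`

The one bond to be made is N4-N6, and no bond has to break outright, in `CC(=O)c1ccc(/[N:4]=[CH:5]/[CH:1]=[N+:9]=[N-:6])cc1>>CC(=O)c1ccc(-[n:4]2[cH:5][cH:1][n:9][n:6]2)cc1`. As drawn, from left to right, this step is a ring closure of an alpha-diazoimine to a 1,2,3-triazole. The reactant, `CC(=O)c1ccc(/[N:4]=[CH:5]/[CH:1]=[N+:9]=[N-:6])cc1`, is an open chain attached to a benzene ring that carries an acetyl group para to N4. N4 is doubly bonded to C5, C5 is singly bonded to C1, C1 is doubly bonded to N9, and N9 is doubly bonded to the terminal N6. N9 bears a formal positive charge and N6 a formal negative charge. C5 and C1 carry one hydrogen each, while N9 and N6 carry no substituent. The product, `CC(=O)c1ccc(-[n:4]2[cH:5][cH:1][n:9][n:6]2)cc1`, is a five-membered triazole ring with no formal charges, attached through a ring nitrogen to the para-acetylphenyl group. The new bond N4-N6 joins the two ends of the chain, the aryl-bearing nitrogen and the terminal nitrogen. N4 then has three neighbours: the aryl carbon, C5 and N6. N4-C5 drops to a single bond. C5-C1 rises to a double bond, and C1-N9 drops to a single bond. N6 has two neighbours in the product, N4 and N9. Both levels are run on one set of geometries, from B3LYP-D3(BJ)/def2-SVP; all energies are electronic energies in the gas phase; by reaction energy is meant the difference between the minima at the two ends of the path. From M06-2X/def2-TZVP to ωB97M-V/def2-TZVP this step's reaction energy goes from -19.8 kcal/mol to -22.1 kcal/mol: the reaction energy shifts by -2.3 kcal/mol. Over 38 counted steps of this class, the shift has a median of -2.5 kcal/mol, eight of ten from -2.6 kcal/mol to -2.3 kcal/mol; this step, one of those counted, lies at the upper end of that span. On a further step of the class, its reaction energy at M06-2X/def2-TZVP less 2.5 kcal/mol stands for the one at ωB97M-V/def2-TZVP, allowing 0.2 kcal/mol (how far that span reaches from its median); the margin tells how well the one level can stand in for the other in this class, not how accurate either is. For this step the rule yields -19.8 kcal/mol less 2.5 kcal/mol, that is -22.3 kcal/mol; the value computed at ωB97M-V/def2-TZVP is -22.1 kcal/mol, a gap of 0.2 kcal/mol, inside the margin.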